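Two carboxylic acid groups and a methyl group: that is what you find on or next to the reacting atoms in this step, `C/[C:3](C(=O)O)=[CH:1]/[C:5](O)=[O:9]>>C[C:3]1(C(=O)O)[O:9][C:5](O)=[CH:1]1`. The bonds that change in this step: a carbon-oxygen bond forms, a carbon-carbon single bond becomes a double bond, a carbon-carbon double bond becomes a single bond and a carbon-oxygen double bond becomes a single bond; the members of its class, steps that start from one molecule, drawn from a public data set and recomputed here, share this pattern. For the class it counts which bonds change and which of them share an atom, nothing else in the molecule; no member has more than 9 non-hydrogen atoms.

What are you looking at? The reactant is a dicarboxylic acid with one carbon-carbon double bond, between C3 and C1. C3 carries the methyl group and one carboxylic acid group. C1 carries a hydrogen and the second carboxylic acid group, whose carbon is C5. On C5 you see a hydroxyl group and the carbonyl oxygen O9, and O9 is the atom that reacts.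

Which bonds change, then? The C3-O9 bond forms, joining the carbonyl oxygen to the carbon that bears the methyl group. C3-C1 drops to a single bond, C5-C1 rises to a double bond, and C5-O9 drops to a single bond. And at the saddle point? There the reacting atoms form a ring of four atoms.

What is new in the product, `C[C:3]1(C(=O)O)[CH:1]=[C:5](O)[O:9]1`? A ring that holds O9, in which C3 now bears the methyl group, the carboxylic acid group and O9, while C5 bears the hydroxyl group.

On geometries from B3LYP-D3(BJ)/def2-SVP throughout: electronic energies in the gas phase, with barriers from the minimum at the reactant end of the path. The barrier of this step: 59.0 kcal/mol at M06-2X/def2-TZVP; 56.7 kcal/mol at ωB97M-V/def2-TZVP; the move, -2.3 kcal/mol. Among the 123 steps of its class computed alike the median move is -2.5 kcal/mol; between -3.0 kcal/mol and -2.0 kcal/mol lie eight of ten: this step lies inside that span. For a next step of this class computed alike: add the class's median to the barrier at M06-2X/def2-TZVP and allow for 0.5 kcal/mol: in eight of ten or more of these steps the sum lay that near the barrier at ωB97M-V/def2-TZVP. If nothing is added, this step's barrier at M06-2X/def2-TZVP is 2.3 kcal/mol off the one at ωB97M-V/def2-TZVP; once the median is added the distance is 0.2 kcal/mol (the sum: 56.5 kcal/mol): within the allowance. This step is itself among the 123 steps counted.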